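Across `O=[C:1]=[CH2:9].FC(F)[C:7]#[CH:5]>>O=[C:1]1[CH2:9][C:7](C(F)F)=[CH:5]1`, two bonds have to be made, C9-C7 and C1-C5; C9-C1 drops to a single bond, and the triple bond C5-C7 becomes a double bond. As drawn, from left to right, this step is a [2+2] cycloaddition of a ketene with an alkyne to a cyclobutenone. In the ketene, C1 lies between the oxygen and the methylene carbon C9. The alkyne is terminal: C5 carries a hydrogen, and C7 carries the difluoromethyl group. The new bond C9-C7 joins the methylene end of the ketene to the substituted alkyne carbon, and the new bond C1-C5 joins the carbonyl carbon to the alkyne carbon that bears the hydrogen. The product is a four-membered ring of C1, C9, C7 and C5: C1 is its carbonyl carbon, C9 a methylene group, and C7 and C5 the two ends of its double bond. A solvent model enters by single points alone, on the geometries optimised in the gas phase; one level serves throughout, B3LYP-D3(BJ)/def2-SVP, and the energies are electronic; barriers are heights above the separated molecules. This step's barrier stands at 25.9 kcal/mol in the gas phase and at 24.5 kcal/mol in a conductor-like polarizable continuum model of acetonitrile: a change of -1.4 kcal/mol. Taking the 80 counted steps of the class together, the barrier shifts by a median of -1.7 kcal/mol, in eight of ten steps by -3.2 kcal/mol to -0.4 kcal/mol; this step is one of the counted; it lies within that span. If a further step of this class is in question, the estimate of the barrier in the conductor-like model of acetonitrile is the value in the gas phase less 1.7 kcal/mol; the margin that goes with the estimate is 1.5 kcal/mol, the span's greatest distance from the median; what the margin covers is the shift's spread among the counted steps, not a model's error; more than half of the median shift is margin here (1.5 kcal/mol of 1.7 kcal/mol): the direction carries to a further step, the size much less so. Worked through for this step, 25.9 kcal/mol less 1.7 kcal/mol equals 24.2 kcal/mol; the barrier computed in the conductor-like model of acetonitrile is 24.5 kcal/mol, and that leaves 0.3 kcal/mol, inside the margin; with nothing taken off the gap would be 1.4 kcal/mol.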